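The step `CN1CC=C(c2c(c(/[CH:9]=[CH:2]/[C:5](c3cccs3)=O)c(OC)cc2OC)OC)CC1.[S-:4]CC(=O)OC>>c1(/[C:5]([O-])=[CH:2]\[C@@H:9]([S:4]CC(=O)OC)c2c(OC)c(C3CCN(C)CC=3)c(cc2OC)OC)sccc1` has to make C9-S4, and the drawing shows no bond breaking outright. The reaction is a conjugate addition of a thiolate to an unsaturated carbonyl compound. S4 is the anionic sulfur of the thioglycolate thiolate, joined through a methylene group to the ester group. C9 is the alkene carbon of the substrate that carries the aryl ring, and both ring positions next to that attachment bear methoxy groups. The neighbouring alkene carbon C2 is bonded to the carbonyl carbon C5, which carries a thiophene ring. The same aryl ring holds a third methoxy group and a six-membered ring with a methyl group on its nitrogen. In the product, C9-C2 and the carbonyl bond become single, C2-C5 turns into a double bond, and the negative charge stands on the oxygen of C5. Behind the structures and energies stands the neural network potential OrbMol v2. The potential stands in for ωB97M-V with def2-TZVPD. Geometries and energies both carry a correction from a small network taught on similar steps at the potential's target DFT level.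

How close are S4 and C9 in the transition state? The optimised geometries give a C9-S4 length of 2.34 Å in the transition structure, beside C9-S4 measuring 1.88 Å at the path's end. For the next question, Wiberg bond orders and charges stem from GFN2-xTB. How far have C9-S4, C9-C2 and C2-C5 changed in that one picture? The structure holds C9-S4 with a bond order of 0.40 at the saddle point, C9-C2 with a bond order of 1.43 and C2-C5 with a bond order of 1.25. Which partner gives electrons? The thioglycolate thiolate has given up electron density at the saddle point, and the substrate has taken up electron density at the saddle point.

How high is the saddle point, and where does the product lie? For the energies, numbers mean gas-phase electronic energy, counted from the complex of the two partners. This step has a barrier of 11.1 kcal/mol. Its balance stands at a reaction energy of 6.3 kcal/mol from one end of the path to the other. One conformer and arrangement of the partners was followed, and a lower one may exist. The saddle point lies below the separated partners.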